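Student: Given `[cH:1]1[cH:5][cH:3][n:6][n:10][cH:9]1.COC[C:8](C(=O)OC)=[CH2:4]>>COC[C@:8]1(C(=O)OC)[C@H:9]2[CH:1]=[CH:5][C@H:3]([N:6]=[N:10]2)[CH2:4]1`, how far along its path does the saddle point of this step lie, and does the step go with its class?

Tutor: Two bonds have to be made: C3-C4 forms, and so does C9-C8, as new links between the two molecules. The drawing shows no bond that breaks outright. C3 and C9 are ring atoms of `[cH:1]1[cH:5][cH:3][n:6][n:10][cH:9]1`, and C4 and C8 are the two ends of the double bond in `COC[C:8](C(=O)OC)=[CH2:4]`.

As drawn, from left to right, this step is a Diels-Alder reaction of an azine with an alkene.

Now walk round the ring, label by label. C9 is bonded to C1, C1 to C5, C5 to C3, C3 to N6, N6 to N10, and N10 back to C9, which closes a six-membered ring. The two nitrogens are neighbours and carry no hydrogen. The four ring carbons carry one hydrogen each and no other group. C3 stands next to N6, and C9 stands next to N10. Two atoms lie between C3 and C9 on either way round the ring, so the new bonds reach the ring at opposite corners.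

Turn to the alkene. C4 is a methylene end, with two hydrogens and nothing else. C8 carries no hydrogen. Its two groups are a methoxymethyl group, joined through its methylene carbon, and a methyl ester group, joined through its carbonyl carbon. Both groups therefore stand on the alkene carbon that meets C9, and the bare methylene end C4 meets C3.

Now read the product, `COC[C@:8]1(C(=O)OC)[C@H:9]2[CH:1]=[CH:5][C@H:3]([N:6]=[N:10]2)[CH2:4]1`. C3 and C9 are its two bridgeheads, and each keeps its hydrogen. Three two-atom bridges join them: C5 and C1 in the first, N6 and N10 in the second, C4 and C8 in the third. C3 is bonded to C4, C5 and N6; C9 is bonded to C8, C1 and N10. C8 has four carbon neighbours: C4, C9, the methylene carbon of the methoxymethyl group and the carbonyl carbon of the ester group.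

The drawn bonds around these atoms change as well. C4-C8 drops to a single bond. C1-C5 rises to a double bond, and N6-N10 rises to a double bond. In the ring, C3-N6 drops to a single bond, as do N10-C9, C5-C3 and C1-C9.

How far have C3-C4 and C9-C8 come at the saddle point?

A bond's progress is the share made of its change in Wiberg bond order from end to end of the path; the energies, electronic, in the gas phase, at B3LYP-D3(BJ)/def2-SVP, count from the complex of the two partners. 25.8 kcal/mol is the barrier, -1.1 kcal/mol the reaction energy. The saddle point has C3-C4 at 1.98 Å (bond order 0.50) and C9-C8 at 2.27 Å (bond order 0.33). On the mean the two forming bonds have come 44% of their way at the saddle point; the 422 steps of its class computed alike show a median of 42%, eight of ten between 39% and 45%: this step lies at the upper edge of that span, within a point of its end. Halved at the median of their reaction energies, -5.7 kcal/mol, these steps show a median of 41% at the saddle points of the more downhill half and of 44% in the other half: in this class the bonds have come less far at the saddle points of the more downhill steps; this step is of the less downhill half. Its class beside two others computed alike, in the order of their median reaction energies; each gives that median and the median of how far the bonds have come at the saddle points: 223 steps of the kind a Curtius rearrangement: -47.6 kcal/mol, 34%; 210 steps of the kind an electrocyclic ring opening of a cyclobutene: -9.5 kcal/mol, 45%; this step's own class, 422 steps: -5.7 kcal/mol, 42%. In this step's class the bonds have come within 3 points of the class's median in eight of ten or more of the steps: so much to allow for on a next step of the class; less far the more downhill that next step is. For steps of this kind the more reliable ωB97M-V/def2-TZVP puts the reaction energy about 6 kcal/mol lower than B3LYP-D3(BJ)/def2-SVP does, which would make it about -7 kcal/mol for this step. At ωB97M-V/def2-TZVP the median reaction energy for this step's class would be about -12 kcal/mol in place of -5.7 kcal/mol. At ωB97M-V/def2-TZVP the median reaction energy for the Curtius rearrangement would be about -56 kcal/mol in place of -47.6 kcal/mol.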